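`C=C1N(C)[CH:8]=[CH:9][NH:3]1`

Student: When N3 in this five-membered ring reaches across to C8, how high is the climb, and where on the path does the transition state lie?

Start with what the drawing shows. The reactant is `C=C1N(C)[CH:8]=[CH:9][NH:3]1`. It is a five-membered ring with two nitrogen atoms. N3 carries a hydrogen and is bonded to C9 on one side and, on the other, to the ring carbon that bears the exocyclic methylene group. C8 is joined to C9 by a double bond and carries the second nitrogen, the one with the methyl group. In the product, `C=C1N(C)[C@@H:8]2[CH-:9][N@H+:3]12`, N3-C8 forms, and C8-C9 drops to a single bond. The new bond cuts the old ring in two: N3, C8 and C9 make a three-membered ring, while N3, C8, the methylated nitrogen and the methylene-bearing carbon make a four-membered ring fused to it. As drawn, N3 now carries a positive formal charge, and C9 carries a negative one.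

What would one make of this from the structures alone? The forecaster reasoned that two small rings, an unsupported negative carbon and the lost conjugation of the methylated nitrogen with the double bond should all count against the product. It reasoned that the step should therefore be strongly uphill, so that the transition state should be late. The forecaster argued that only one bond forms, with no proton moving and no second bond event, so the path should run in one stage. For the barrier it expected a value above that of ordinary pericyclic reactions.

Now follow the path itself. Two conventions come in here: charges are IAO charges and bond orders are Wiberg bond orders in the IAO basis, and what follows is electronic energy at B3LYP-D3(BJ)/def2-SVP in the gas phase wherever nothing else is named, with each barrier counted from the minimum at the reactant end of the path.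

The thing to watch in the molecule is the distance between N3 and C8. At the start of the stretch, 5% into the stretch of the path in which the bonds change, the electronic energy at B3LYP-D3(BJ)/def2-SVP in the gas phase stands at 84.9 kcal/mol above the minimum at the reactant end of the path; N3-C8 is 1.99 Å long (bond order 0.16).

Where does the top come? In the calculation, the transition state comes at 58% of the stretch of the path in which the bonds change. On its position: the blind forecast that the transition state would be late holds: judged by how far the bond changes have come, the transition state is late.

How high is that top? The calculation gives a barrier of 105.6 kcal/mol in electronic energy above the minimum at the reactant end of the path at B3LYP-D3(BJ)/def2-SVP in the gas phase. On the same geometries a second functional gives a barrier of 102.4 kcal/mol in electronic energy above the minimum at the reactant end of the path at ωB97M-V/def2-TZVP//B3LYP-D3(BJ)/def2-SVP in the gas phase. On the height: the blind forecast of 52.0 kcal/mol for the barrier in electronic energy above the minimum at the reactant end of the path at B3LYP-D3(BJ)/def2-SVP in the gas phase came out 53.6 kcal/mol too low.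

Beyond the saddle point, look again at the same pair of atoms and at the energy that goes with them. At the product end of the stretch, 100% into the stretch of the path in which the bonds change, the electronic energy at B3LYP-D3(BJ)/def2-SVP in the gas phase stands at 98.9 kcal/mol above the minimum at the reactant end of the path; N3-C8 is 1.56 Å long (bond order 0.83).

That leaves the shape of the path: the blind forecast that the path would run in one stage holds: the path runs in one stage.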